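Two bonds have to be made in `CC(C)[C:2]#[N+:6][O-:4].Br[C:3]#[CH:8]>>CC(C)[c:2]1[n:6][o:4][cH:8][c:3]1Br`: C2-C3 and O4-C8. As drawn, no bond breaks. C3 and C8 start out joined by a triple bond, as do C2 and N6, and each pair remains bonded in the product. N6 carries the formal positive charge and O4 the formal negative one. C2 bears the isopropyl group, C3 bears the bromine and C8 bears a hydrogen. In the product, C2, N6, O4, C8 and C3 make up a five-membered ring, with the bromine on C3. As drawn, from left to right, this step is a 1,3-dipolar cycloaddition of a nitrile oxide to an alkyne.

The saddle point, at which the reacting atoms form a ring of five atoms, and the minima on both sides were optimised at B3LYP-D3(BJ)/def2-SVP in gas phase. Every other level in this discussion is a single point on those geometries. Two questions are open. How high is the barrier, and how much energy separates the two sides? A further question concerns the reading of each number: how far does it differ from level to level on the same structures? The comparison can show that difference for this one saddle point, and it cannot show which reading is right.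

Unless something else is named, barriers are counted from the separated molecules and given in electronic energy, in the gas phase, at B3LYP-D3(BJ)/def2-SVP. The calculation gives a barrier of 9.6 kcal/mol at B3LYP-D3(BJ)/def2-SVP in the gas phase, in electronic energy, above the separated molecules. For the step as a whole, the same structures have a -85.0 kcal/mol reaction energy at B3LYP-D3(BJ)/def2-SVP in the gas phase, in electronic energy, between the separate, relaxed molecules of the two sides.

Consider the dispersion term next, with the basis set kept and the term removed. On those geometries the computed value is a barrier of 16.2 kcal/mol at B3LYP/def2-SVP//B3LYP-D3(BJ)/def2-SVP in the gas phase, in electronic energy, above the separated molecules. Its counterpart for the whole step is a -78.2 kcal/mol reaction energy at B3LYP/def2-SVP//B3LYP-D3(BJ)/def2-SVP in the gas phase, in electronic energy, between the separate, relaxed molecules of the two sides. At B3LYP-D3(BJ)/def2-SVP, in electronic energy, the D3(BJ) dispersion term lowers the barrier, counted from the separated molecules, by 6.6 kcal/mol.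

The basis set comes next, with the dispersion term back in place. Here the computed value is a barrier of 8.1 kcal/mol at B3LYP-D3(BJ)/6-31G(d)//B3LYP-D3(BJ)/def2-SVP in the gas phase, in electronic energy, above the separated molecules. Between the two sides this level has a -89.4 kcal/mol reaction energy at B3LYP-D3(BJ)/6-31G(d)//B3LYP-D3(BJ)/def2-SVP in the gas phase, in electronic energy, between the separate, relaxed molecules of the two sides. Set against B3LYP-D3(BJ)/def2-SVP, B3LYP-D3(BJ)/6-31G(d)//B3LYP-D3(BJ)/def2-SVP lowers the barrier, counted from the separated molecules, by 1.5 kcal/mol; both barriers are in electronic energy in the gas phase.

What do both changes give when made at once? On the same geometries the calculation returns a barrier of 14.7 kcal/mol at B3LYP/6-31G(d)//B3LYP-D3(BJ)/def2-SVP in the gas phase, in electronic energy, above the separated molecules. It also returns a -82.7 kcal/mol reaction energy at B3LYP/6-31G(d)//B3LYP-D3(BJ)/def2-SVP in the gas phase, in electronic energy, between the separate, relaxed molecules of the two sides. Set against B3LYP-D3(BJ)/def2-SVP, B3LYP/6-31G(d)//B3LYP-D3(BJ)/def2-SVP raises the barrier, counted from the separated molecules, by 5.1 kcal/mol; both barriers are in electronic energy in the gas phase.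

One further level changes the functional and keeps both the basis set and the dispersion term. On the same geometries it yields a barrier of 10.1 kcal/mol at PBE0-D3(BJ)/def2-SVP//B3LYP-D3(BJ)/def2-SVP in the gas phase, in electronic energy, above the separated molecules. For the whole step it yields a -92.2 kcal/mol reaction energy at PBE0-D3(BJ)/def2-SVP//B3LYP-D3(BJ)/def2-SVP in the gas phase, in electronic energy, between the separate, relaxed molecules of the two sides. Set against B3LYP-D3(BJ)/def2-SVP, PBE0-D3(BJ)/def2-SVP//B3LYP-D3(BJ)/def2-SVP moves the barrier, counted from the separated molecules, by 0.5 kcal/mol: the two values count as about the same; both barriers are in electronic energy in the gas phase.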